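`c1cc([C:9]([CH2:2][CH2:6][CH:4]=[CH2:3])=[CH2:5])ccn1`

Let us start with the ring of atoms in which the bonds change: C9, C2, C6, C4, C3 and C5. We draw the reactant with its labels, `c1cc([C:9]([CH2:2][CH2:6][CH:4]=[CH2:3])=[CH2:5])ccn1`, and walk round. C9 carries the pyridyl ring and is joined by a double bond to the methylene C5. C9 is also bonded to the methylene C2, C2 is bonded to the methylene C6, and C6 is bonded to C4. C4 is joined by a double bond to the terminal methylene C3. The two loose ends of this chain of six are C3 and C5.

What has to happen? C3-C5 forms, and across the ring C6-C2 breaks. Around them the double bonds change places. C4-C6 rises to a double bond and C2-C9 rises to a double bond. C3-C4 drops to a single bond and C9-C5 drops to a single bond. When we write out what comes of that, `c1cc([C:9](=[CH2:2])[CH2:5][CH2:3][CH:4]=[CH2:6])ccn1`, and wipe the labels off, we are looking at the molecule we began with: the pyridyl group still sits on the substituted alkene carbon, and a butenyl chain still hangs from it. Only the carbon atoms have exchanged their roles.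

At the saddle point the reacting atoms form a ring of six atoms, and the calculation finds it as a boat. The saddle point and the minima on both sides of it were optimised at B3LYP-D3(BJ)/def2-SVP; each of the other levels is a single point on those structures.

Two questions are open on the board. How high is the barrier at the geometry's own level? And what do the other levels make of the same saddle point?

We write our convention on the board: barriers are counted from the reactant at its lowest located minimum; unless something else is named they are given in electronic energy, in the gas phase, at B3LYP-D3(BJ)/def2-SVP.

Now the barriers, all five in one line: keeping the structures of the saddle point and of the minima on both sides as B3LYP-D3(BJ)/def2-SVP gave them, the barrier in electronic energy above the reactant at its lowest located minimum in the gas phase is 37.5 kcal/mol at B3LYP-D3(BJ)/def2-SVP, 40.6 kcal/mol at B3LYP/6-31G(d), 40.9 kcal/mol at B3LYP/def2-SVP, 37.0 kcal/mol at B3LYP-D3(BJ)/def2-TZVP and 41.3 kcal/mol at M06-2X/6-311+G(d,p).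

The two sides are the same compound, and the geometry's own level returns a reaction energy in electronic energy between the separate, relaxed molecules of the two sides at B3LYP-D3(BJ)/def2-SVP in the gas phase that comes to 0.0 kcal/mol.

Then the shifts, each taken against the geometry's own level, in the order of the names. We begin with the level that has no dispersion term and the Pople basis set: going from B3LYP-D3(BJ)/def2-SVP to B3LYP/6-31G(d)//B3LYP-D3(BJ)/def2-SVP, in electronic energy in the gas phase, raises the barrier, counted from the reactant at its lowest located minimum, by 3.1 kcal/mol. Next comes the level whose name differs from the geometry's own only by the missing dispersion term: going from B3LYP-D3(BJ)/def2-SVP to B3LYP/def2-SVP//B3LYP-D3(BJ)/def2-SVP, in electronic energy in the gas phase, raises the barrier, counted from the reactant at its lowest located minimum, by 3.4 kcal/mol. With the dispersion term back in the name and the triple-zeta basis set, going from B3LYP-D3(BJ)/def2-SVP to B3LYP-D3(BJ)/def2-TZVP//B3LYP-D3(BJ)/def2-SVP, in electronic energy in the gas phase, moves the barrier, counted from the reactant at its lowest located minimum, by 0.5 kcal/mol, which counts as about the same. For the remaining level on our board, going from B3LYP-D3(BJ)/def2-SVP to M06-2X/6-311+G(d,p)//B3LYP-D3(BJ)/def2-SVP, in electronic energy in the gas phase, raises the barrier, counted from the reactant at its lowest located minimum, by 3.8 kcal/mol.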